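I start from the drawing: `Cl/[CH:6]=[CH:5]/[CH:9]=[CH2:7].c1cc(C[CH:2]=[O:3])ccn1>>Cl[C@H:6]1[CH:5]=[CH:9][CH2:7][O:3][C@@H:2]1Cc1ccncc1`. C6 carries the chlorine and is doubly bonded to C5. C5 is joined to C9, and C9 is doubly bonded to C7, a methylene end. In the other molecule, C2 is the aldehyde carbon. It is doubly bonded to O3 and carries a methylene group that leads to a pyridine ring.

Now the bonds. Two bonds form: C6-C2 and C7-O3. C2-O3 drops to a single bond. C6-C5 drops to a single bond, and so does C9-C7. C5-C9 rises to a double bond. The atoms C6, C5, C9, C7, O3 and C2 close a six-membered ring in the product, with chlorine on C6 and the pyridine arm on C2.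

The step drawn here, read from left to right, is a hetero-Diels-Alder reaction of a diene with a heterodienophile.

I fix the structures next. The saddle point and the minima on both sides were optimised at B3LYP-D3(BJ)/def2-SVP in the gas phase, and every other level here is a single point on those geometries. The saddle point is exo, and there the reacting atoms form a ring of six atoms.

Three questions stand open. How high is the barrier where the geometry was found? What do the other levels give for this same saddle point? How far does each lie from the first number?

I settle the convention: what follows is electronic energy at B3LYP-D3(BJ)/def2-SVP in the gas phase, with each barrier counted from the separated molecules, wherever nothing else is named. The step has a 16.9 kcal/mol barrier in electronic energy above the separated molecules at B3LYP-D3(BJ)/def2-SVP in the gas phase.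

I keep the basis set and take the dispersion term away. That single point carries a 28.1 kcal/mol barrier in electronic energy above the separated molecules at B3LYP/def2-SVP//B3LYP-D3(BJ)/def2-SVP in the gas phase. Then I restore the dispersion term and change the basis set. The calculation now has a 21.8 kcal/mol barrier in electronic energy above the separated molecules at B3LYP-D3(BJ)/def2-TZVP//B3LYP-D3(BJ)/def2-SVP in the gas phase. Last comes a level with a different functional and a different basis set. For this one I note a 23.3 kcal/mol barrier in electronic energy above the separated molecules at ωB97X-D/6-311+G(d,p)//B3LYP-D3(BJ)/def2-SVP in the gas phase.

Now the two ends of the step, in the same order. The starting entry is a -30.3 kcal/mol reaction energy in electronic energy between the separate, relaxed molecules of the two sides at B3LYP-D3(BJ)/def2-SVP in the gas phase. Taking the dispersion term away, I have a -21.4 kcal/mol reaction energy in electronic energy between the separate, relaxed molecules of the two sides at B3LYP/def2-SVP//B3LYP-D3(BJ)/def2-SVP in the gas phase. The changed basis set brings a -23.0 kcal/mol reaction energy in electronic energy between the separate, relaxed molecules of the two sides at B3LYP-D3(BJ)/def2-TZVP//B3LYP-D3(BJ)/def2-SVP in the gas phase. For the last level I write down a -30.5 kcal/mol reaction energy in electronic energy between the separate, relaxed molecules of the two sides at ωB97X-D/6-311+G(d,p)//B3LYP-D3(BJ)/def2-SVP in the gas phase.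

Back to the barrier, and to the third question. I begin with the dispersion term. At B3LYP-D3(BJ)/def2-SVP, in electronic energy, the D3(BJ) dispersion term lowers the barrier, counted from the separated molecules, by 11.2 kcal/mol.

The basis set is next. From B3LYP-D3(BJ)/def2-SVP to B3LYP-D3(BJ)/def2-TZVP//B3LYP-D3(BJ)/def2-SVP the barrier, counted from the separated molecules, rises by 4.9 kcal/mol; both barriers are in electronic energy in the gas phase.

One level remains. From B3LYP-D3(BJ)/def2-SVP to ωB97X-D/6-311+G(d,p)//B3LYP-D3(BJ)/def2-SVP the barrier, counted from the separated molecules, rises by 6.4 kcal/mol; both barriers are in electronic energy in the gas phase.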